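How far along its path does the saddle point of this step lie, and does that go with the other steps of its class?

Begin at the reactant end of the path, before any bond has started to change, and write the step out with its labels: `O=[c:9]1[o:1][n:7][c:8](-[c:3]2ccc(-c3cccc(F)c3)nc2)[o:2]1>>O=[C:9]=[O:1].Fc1cccc(-c2cc[c:3]([N:7]=[C:8]=[O:2])cn2)c1`.

The step drawn here, read from left to right, is a loss of carbon dioxide from a dioxazolone to an isocyanate (the Lossen type).

Now read the reactant atom by atom. It is `O=[c:9]1[o:1][n:7][c:8](-[c:3]2ccc(-c3cccc(F)c3)nc2)[o:2]1`, and the part that reacts is a five-membered ring of C9, O1, N7, C8 and O2. C9 is the ring's carbonyl carbon: it carries an oxygen outside the ring, an atom with no label, and it stands between the two ring oxygens O1 and O2. O1 is bonded to N7, N7 is double-bonded to C8, and O2 joins C8 to C9. N7, O1 and O2 carry no group beyond their ring neighbours.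

C8 bears the one substituent of this ring, a pyridine ring joined through its carbon C3. The two carbons beside C3 bear only hydrogen. The pyridine nitrogen stands one atom further round on one side, and the ring carbon opposite C3, next to that nitrogen, bears a phenyl ring with a fluorine meta to the link. So the group on C8 is an aryl group with two rings, and the fluorine stands on the outer one.

Now take the bonds in turn. C3-N7 is the new bond: it is the only one that forms. C3-C8 breaks, N7-O1 breaks and C9-O2 breaks. That makes three bonds that break. C8-O2 rises to a double bond, and O1-C9 rises to a double bond.

Count what each atom holds at the product end. C9 keeps O1 and its outside oxygen and nothing else, and it leaves as `O=C=O`, carbon dioxide. The pyridine carbon C3 has moved from C8 onto N7, and N7 holds C3 on one side and C8 on the other, with O2 on C8. That chain is the isocyanate `O=C=Nc1ccc(-c2cccc(F)c2)nc1`. The pyridine ring, the phenyl ring and the fluorine come through as drawn, and the five-membered ring is gone.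

How far a bond has come means the share that it has made of its change in Wiberg bond order between the path's two ends; energies are electronic, at B3LYP-D3(BJ)/def2-SVP, in the gas phase, counted from the minimum at the reactant end of the path.

41.7 kcal/mol is the barrier, -46.5 kcal/mol the reaction energy.

The saddle point in numbers: C3-N7 2.15 Å (bond order 0.17), C3-C8 1.52 Å (bond order 0.86), N7-O1 1.93 Å (bond order 0.35) and C9-O2 2.12 Å (bond order 0.20).

At the saddle point the four forming and breaking bonds have come 45% of their way on the mean; its class, 65 steps computed alike, has a median of 45%, with eight of ten from 44% to 46%: this step lies at that median.

Halved at the median of their reaction energies, -46.0 kcal/mol, these steps show a median of 45% at the saddle points of the more downhill half and of 46% in the other half: within a point of each other: in this class the two halves do not part; this step is of the more downhill half.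

Its class beside two others computed alike, in the order of their median reaction energies; each gives that median and the median of how far the bonds have come at the saddle points: this step's class, 65 steps: -46.0 kcal/mol, 45%; a cycloreversion of a primary ozonide to a carbonyl oxide and a carbonyl compound, 32 steps: -10.1 kcal/mol, 54%; a [1,5]-sigmatropic shift of a silyl group around a cyclopentadiene ring, 152 steps: +1.4 kcal/mol, 51%.

On a next step of this step's class allow for one point to either side of the class's median: eight of ten or more of its steps lie within that.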